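I start with what is drawn: `C=C[N:1]=[N+:2]=[N-:3].CC/[CH:7]=[CH:4]/C>>C=C[N:1]1[N:2]=[N:3][C@@H:7](CC)[C@@H:4]1C`. A vinyl group sits on N1. N2 and N3 carry no substituent, and N3 is the end of the nitrogen chain. On the alkene, C4 bears a methyl group and C7 bears an ethyl group. Two bonds must form: N1-C4 and N3-C7. The product ring holds five atoms: N1, N2, N3, C7 and C4. The vinyl group stays on N1, and the methyl and ethyl groups stay on their carbons.

The step drawn here, read from left to right, is a 1,3-dipolar cycloaddition of an azide to an alkene.

Now the height of the pass. The forecaster reasoned that neither frontier orbital of the azide would pair especially well with the alkene. It reasoned that the two alkyl groups would help a little. The forecaster judged that no electron-poor partner would pull the barrier down. It expected some stabilization from the vinyl group on N1, and it expected some loss of conjugation in the ring. The forecaster concluded that the barrier would lie on the high side. For the energy of the whole step, the forecaster reasoned that two pi bonds would be traded for two new sigma bonds, and it expected a clearly exothermic step.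

Time to commit to a convention. Unless something else is named, an energy here is an electronic energy at ωB97M-V/def2-TZVP on geometries from B3LYP-D3(BJ)/def2-SVP in the gas phase and a barrier is counted from the separated molecules. The calculation gives a 20.5 kcal/mol barrier above the separated molecules, in electronic energy at ωB97M-V/def2-TZVP//B3LYP-D3(BJ)/def2-SVP in the gas phase. The blind forecast of 25.0 kcal/mol for the barrier in electronic energy above the separated molecules at ωB97M-V/def2-TZVP//B3LYP-D3(BJ)/def2-SVP in the gas phase came out 4.5 kcal/mol too high.

Next I ask where the count starts. The two partners also have a complex, so I take that as a second zero. From it I get a 24.2 kcal/mol barrier above the complex of the two partners, in electronic energy at ωB97M-V/def2-TZVP//B3LYP-D3(BJ)/def2-SVP in the gas phase. I check how far apart the two zeros lie. Counted from the complex of the two partners the barrier in electronic energy at B3LYP-D3(BJ)/def2-SVP in the gas phase is 4.7 kcal/mol higher than counted from the separated molecules. Keep basis-set superposition in mind: with a double-zeta basis, partners that sit close use each other's basis functions, so the complex and the saddle point both come out a few kcal/mol too low relative to the separated molecules.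

Now I keep the structures fixed and change the method. One set of structures, the saddle point and the minima on both sides as optimised at B3LYP-D3(BJ)/def2-SVP, gives a barrier in electronic energy above the separated molecules in the gas phase of 13.7 kcal/mol at B3LYP-D3(BJ)/def2-SVP, 19.5 kcal/mol at M06-2X/6-311+G(d,p), 18.2 kcal/mol at ωB97X-D/def2-SVP and 20.5 kcal/mol at ωB97M-V/def2-TZVP. I take the shifts one at a time. In electronic energy in the gas phase, the change from B3LYP-D3(BJ)/def2-SVP to M06-2X/6-311+G(d,p)//B3LYP-D3(BJ)/def2-SVP raises the barrier, counted from the separated molecules, by 5.8 kcal/mol. In electronic energy in the gas phase, the change from B3LYP-D3(BJ)/def2-SVP to ωB97X-D/def2-SVP//B3LYP-D3(BJ)/def2-SVP raises the barrier, counted from the separated molecules, by 4.5 kcal/mol.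

Last, I go to where the step leads, the finished ring. I start with a reaction energy that comes to -24.4 kcal/mol between the minima at the two ends of the path, in electronic energy at B3LYP-D3(BJ)/def2-SVP in the gas phase. I then note a reaction energy that comes to -28.3 kcal/mol between the minima at the two ends of the path, in electronic energy at ωB97M-V/def2-TZVP//B3LYP-D3(BJ)/def2-SVP in the gas phase. The separated molecules give a reaction energy that comes to -34.9 kcal/mol between the separate, relaxed molecules of the two sides, in electronic energy at ωB97M-V/def2-TZVP//B3LYP-D3(BJ)/def2-SVP in the gas phase. The blind forecast of -26.0 kcal/mol for the reaction energy in electronic energy between the separate, relaxed molecules of the two sides at ωB97M-V/def2-TZVP//B3LYP-D3(BJ)/def2-SVP in the gas phase came out 8.9 kcal/mol too high.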